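The trimethylsiloxy member: `C[Si](C)(C)O[C@@H:2]1[CH:6]=[C:8](C(F)(F)F)[O:9]1>>C[Si](C)(C)O/[CH:2]=[CH:6]/[C:8](C(F)(F)F)=[O:9]`

The cyclopropyl member: `FC(F)(F)[C:8]1=[CH:6][C@@H:2](C2CC2)[O:9]1>>FC(F)(F)[C:8](/[CH:6]=[CH:2]/C1CC1)=[O:9]`

Read from left to right, both reactions drawn here are of one class: each is a four-electron ring opening of a 2H-oxete.

One change separates these two structures: the group on C2. In the trimethylsiloxy member, the oxygen of the group is bonded to C2, and the silicon beyond that oxygen carries three methyl groups. In the cyclopropyl member, a ring carbon of the group is bonded to C2.

Everything else is common to both. Each reactant is a four-membered ring of three carbons and one oxygen, with one carbon-carbon double bond in the ring. Going round it: C2 carries its group and one hydrogen, C6 carries one hydrogen, C8 carries a trifluoromethyl group, and O9 closes the ring back to C2.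

The drawn change is the same in both reactions. O9-C2 breaks, and the ring opens. C6-C2 rises to a double bond, O9-C8 rises to a double bond, and C8-C6 drops to a single bond. The varied group therefore sits directly on a reacting atom, at one end of the bond that breaks.

Each product is an open-chain trifluoromethyl ketone, with C8 as the carbonyl carbon. The new alkene is drawn trans, and the varied group stays on C2.

At 1.0 kcal/mol or less a gap counts as too close to call; every barrier below is an electronic energy in the gas phase; for either member a barrier is the height above the reactant at its lowest located minimum; each structure is the one optimised at B3LYP-D3(BJ)/def2-SVP, whatever the level of its energy.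

The trimethylsiloxy member comes to a barrier of 9.1 kcal/mol at B3LYP/def2-SVP, the cyclopropyl member to one of 17.9 kcal/mol; between the two lies a gap of 8.8 kcal/mol, the trimethylsiloxy member being the lower.

At B3LYP-D3(BJ)/def2-SVP the calculation gives 8.5 kcal/mol for the trimethylsiloxy member and 17.5 kcal/mol for the cyclopropyl member: the two lie 9.0 kcal/mol apart, and the trimethylsiloxy member has the lower barrier.

From B3LYP/def2-SVP to B3LYP-D3(BJ)/def2-SVP the trimethylsiloxy member's barrier moves by -0.6 kcal/mol and the cyclopropyl member's by -0.4 kcal/mol; with its sign, as the cyclopropyl member's barrier less the trimethylsiloxy member's, the gap reads +8.8 kcal/mol and then +9.0 kcal/mol: a move of 0.2 kcal/mol.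

Over 368 counted pairs, made of 264 reactions of this class, barriers move by 0.5 kcal/mol in the median, gaps by 0.2 kcal/mol, each taken without its sign; in eight of ten pairs the gap moves by 0.4 kcal/mol at most; 294 of the pairs have a gap that is called at B3LYP/def2-SVP: at B3LYP-D3(BJ)/def2-SVP the order is kept in 290 of these, turned round in none and too close to call in 4; the count holds this pair too.

With a further pair of the class in view, the gap at B3LYP-D3(BJ)/def2-SVP is usually found within 0.4 kcal/mol of the gap at B3LYP/def2-SVP; a barrier by itself moves by 0.5 kcal/mol in the median, at least twice as far as a gap (0.2 kcal/mol); what is counted is how the change of level carries through a pair, not the error of either level.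

This pair's gap moves by 0.2 kcal/mol, within the 0.4 kcal/mol that eight of ten keep; the trimethylsiloxy member has the lower barrier at B3LYP/def2-SVP and at B3LYP-D3(BJ)/def2-SVP alike: the order holds.

How often such an estimate holds was counted on some computed cases of the class; for further cases it may hold less often.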